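Which bonds have to be made and broken between the labelled atoms of `C/[N:6]=[C:4](\c1cc(F)cc(F)c1)[O:9][c:3]1ccccc1>>C[N:6]([C:4](c1cc(F)cc(F)c1)=[O:9])[c:3]1ccccc1`? The step drawn here, read from left to right, is a Chapman rearrangement. C3-N6 has to be made and C3-O9 has to be broken.

The starting molecule is an imidate. Its central carbon, C4, has three neighbours: N6 through a double bond, O9 through a single bond, and a benzene ring that carries two fluorine atoms. These two fluorines stand meta to the ring carbon bonded to C4, one on each side, and that ring has no other substituent. N6 carries a methyl group and no hydrogen. O9 is the bridge between C4 and C3. C3 belongs to a plain phenyl ring, with five further ring carbons and no substituent at all.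

The reacting atoms form a chain in the reactant, running from C3 through O9 and C4 to N6. The methyl group and the fluorinated ring stand outside that chain, and their bonds stay as drawn. Two bonds at C4 change order while neither is made or broken: C4-N6 drops to a single bond and O9-C4 rises to a double bond. Reactant and product are neutral isomers: one molecule in, one molecule out, nothing added and nothing taken away.

The product is an amide. New in it are the C3-N6 bond and the carbonyl group at C4. O9 now bears C4 alone, and N6 now bears three carbons: the methyl carbon, C4 and C3.

Geometries from B3LYP-D3(BJ)/def2-SVP; on them electronic energies in the gas phase, barriers from the reactant at its lowest located minimum. Between B3LYP-D3(BJ)/def2-SVP and ωB97M-V/def2-TZVP this step's barrier moves by +0.9 kcal/mol: from 40.3 kcal/mol to 41.2 kcal/mol. The 102 steps of its class computed alike show +0.3 kcal/mol in the median for that change, eight of ten between -0.8 kcal/mol and +1.2 kcal/mol: this step lies inside that span. The class's median move, +0.3 kcal/mol, is small: what counts on a next step of this class computed alike is the allowance: the barrier at B3LYP-D3(BJ)/def2-SVP with the median added came within 1.1 kcal/mol of the barrier at ωB97M-V/def2-TZVP in eight of ten or more of these steps. For this step the sum is 40.6 kcal/mol and the barrier at ωB97M-V/def2-TZVP 41.2 kcal/mol: 0.6 kcal/mol apart, within the allowance.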